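`C[B:5](C)[C@H:2]1[CH:9]=[CH:8][CH:7]=[C:1]1F>>C[B:5](C)[C@@H:9]1[CH:2]=[C:1](F)[CH:7]=[CH:8]1`

`C[B:5](C)[C@H:2]1[CH:9]=[CH:8][CH:7]=[C:1]1Br>>C[B:5](C)[C@@H:9]1[CH:2]=[C:1](Br)[CH:7]=[CH:8]1`

One class holds both reactions shown: taken from left to right as drawn, either one is a [1,5]-sigmatropic shift of a boryl group around a cyclopentadiene ring.

The single change between the two structures is the halogen on C1: a fluorine atom in the fluoro member, a bromine atom in the bromo member. On the left-hand side of each reaction stands a cyclopentadiene ring whose saturated carbon, C2, carries the dimethylboryl group and a hydrogen. On the right-hand side stands the isomeric ring, with the dimethylboryl group and a hydrogen on C9, the saturated carbon there. The new bond is B5-C9, and the bond that is gone is B5-C2. C2-C1 and C8-C7 rise to double bonds, while C7-C1 and C9-C8 drop to single bonds. On both sides the halogen sits on C1, itself an atom whose bonds change. On the left-hand side C1 is next to the boron-bearing C2; on the right-hand side C2 stands between C1 and the boron-bearing C9.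

A reaction energy is, for both members, the difference between the reactant and the product, each at its lowest located minimum, left-hand side subtracted from right-hand side; only the level changes; the reaction energies stay electronic and in the gas phase; at neither level is a structure relaxed again: reactants and products stand as optimised at B3LYP-D3(BJ)/def2-SVP; reaction energies are ranked with their signs, the more negative being the lower, and not ranked at 1.0 kcal/mol or less apart.

For the reaction energy at B3LYP-D3(BJ)/def2-SVP the calculation returns 0.1 kcal/mol for the fluoro member and 1.3 kcal/mol for the bromo member; the fluoro member's reaction energy is the lower of the two, by 1.2 kcal/mol.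

The reaction energies at ωB97M-V/def2-TZVP are -0.1 kcal/mol (the fluoro member) and 1.0 kcal/mol (the bromo member); the fluoro member's reaction energy is the lower of the two, by 1.1 kcal/mol.

Run the bromo member's reaction forwards and the fluoro member's backwards, on paper: the energy of that exchange is the bromo member's reaction energy less the fluoro member's.

The shifts from B3LYP-D3(BJ)/def2-SVP to ωB97M-V/def2-TZVP are -0.2 kcal/mol (the fluoro member) and -0.3 kcal/mol (the bromo member): the difference goes from +1.2 kcal/mol to +1.1 kcal/mol, a change of 0.1 kcal/mol.

For 71 pairs from 53 reactions of the class, the median shift of a reaction energy is 0.9 kcal/mol in size, the median change of a difference 0.6 kcal/mol; eight in ten differences change by 1.0 kcal/mol or less; ranking is possible at B3LYP-D3(BJ)/def2-SVP for 49 pairs: at ωB97M-V/def2-TZVP the ranking comes out the same in 31, opposite in none, too close to call in 18; that count includes this pair.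

For one more pair from the class, take the difference at ωB97M-V/def2-TZVP to be its value at B3LYP-D3(BJ)/def2-SVP: within 1.0 kcal/mol of that value eight times out of ten; the lower member stays the lower in 31 of 49 pairs that can be ranked; one reaction energy alone shifts by 0.9 kcal/mol in the median, more than the 0.6 kcal/mol of a difference but short of double; what is measured is the change of level, not the error of either level.

This pair: a change of 0.1 kcal/mol in the difference, within the 1.0 kcal/mol that covers eight pairs in ten; the ranking is the same both times: the fluoro member lies lower at B3LYP-D3(BJ)/def2-SVP and at ωB97M-V/def2-TZVP.

How often such an estimate holds was counted on some computed cases of the class; for further cases it may hold less often.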